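The step as drawn is `Br[c:5]1[cH:2][cH:3]o[cH:6]1.C[C:9](C=O)=[CH2:8]>>C[C@:9]1(C=O)[C@@H:6]2O[C@@H:3]([CH:2]=[C:5]2Br)[CH2:8]1`. The step drawn here, read from left to right, is a Diels-Alder reaction.

In the furan `Br[c:5]1[cH:2][cH:3]o[cH:6]1`, the ring oxygen is bonded to C3 and C6, the two ring carbons at which the new bonds form, and each of these carries one hydrogen. C5, the neighbour of C6, bears the bromine, while C2, the neighbour of C3, bears a hydrogen. The bromine therefore stands on the C6 side of the ring, and the four ring carbons C3, C2, C5 and C6 make up the diene. The partner `C[C:9](C=O)=[CH2:8]` is methacrolein. Its alkene joins C8, a methylene end with two hydrogens, to C9, which carries a methyl group and a formyl group and no hydrogen. Both substituents of the alkene thus sit on one reacting carbon.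

Two bonds form: C3-C8 joins the methylene end to the ring carbon beside C2, and C6-C9 joins the substituted alkene carbon to the ring carbon beside the bromine-bearing C5. No bond breaks. C8-C9 drops to a single bond, C3-C2 and C5-C6 each drop to a single bond, and C2-C5 rises to a double bond. At the saddle point the reacting atoms form a ring of six atoms, and the shape is endo, with the formyl group s-cis to the C8-C9 double bond.

The product `C[C@:9]1(C=O)[C@@H:6]2O[C@@H:3]([CH:2]=[C:5]2Br)[CH2:8]1` holds a new carbocycle through C3, C2, C5, C6, C9 and C8, with the oxygen as a bridge between C3 and C6. C3 and C6 now each bear hydrogen, oxygen and a new carbon neighbour; C9 is a quaternary carbon with its methyl and formyl groups; the bromine stands on the alkene carbon C5.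

Geometries from B3LYP-D3(BJ)/def2-SVP; on them electronic energies in the gas phase, barriers from the separated molecules. At M06-2X/def2-TZVP this step's barrier is 20.8 kcal/mol, at ωB97M-V/def2-TZVP 21.2 kcal/mol: a move by +0.4 kcal/mol. Its class, 3,831 steps computed alike, has a median of +0.7 kcal/mol for that change, with eight of ten from -0.2 kcal/mol to +1.2 kcal/mol: this step lies inside that span. In eight of ten or more of these steps the class's median, added to the barrier at M06-2X/def2-TZVP, gave the barrier at ωB97M-V/def2-TZVP to within 0.9 kcal/mol: on a next step of the class computed alike allow for that much. Tried on this step: 21.5 kcal/mol expected, 21.2 kcal/mol found at ωB97M-V/def2-TZVP: off by 0.3 kcal/mol, inside the allowance.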